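Here is the step, and you can start with the groups drawn on and next to its reacting atoms: `C/[CH:3]=[C:1](/C)[O:4][C:2](N)=O>>C[CH:3]([C:2](N)=O)[C:1](C)=[O:4]`. The class of this step gathers steps that start from one molecule, drawn from a public data set and recomputed alike, in each of which, as here, a carbon-carbon bond forms, a carbon-oxygen bond breaks, a carbon-oxygen single bond becomes a double bond and a carbon-carbon double bond becomes a single bond. For the class it counts which bonds change and which of them share an atom, nothing else in the molecule; no member has more than 10 non-hydrogen atoms.

What sits on those atoms in the reactant? C3 is one end of the carbon-carbon double bond, and it carries a methyl group and one hydrogen. C1 is the other end, and it carries a methyl group and O4. You are looking at an enol whose oxygen is part of a carbamate. And what is C2? It is the carbamate carbon, bearing O4, an amino group and a carbonyl oxygen that has no label.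

Which bonds change? The C2-O4 bond breaks and the C2-C3 bond forms, which hands the carbamoyl group from oxygen to carbon. C1-O4 rises to a double bond, and C1-C3 drops to a single bond. At the saddle point the reacting atoms form a ring of four atoms.

What do you have in the product, `C[C:1](=[O:4])[CH:3](C)[C:2](N)=O`? C3 now bears the new amide carbon C2 beside the new ketone carbon C1, and it still carries one hydrogen.

Geometries from B3LYP-D3(BJ)/def2-SVP; on them electronic energies in the gas phase, barriers from the minimum at the reactant end of the path. The barrier of this step: 64.7 kcal/mol at B3LYP/def2-SVP; 63.1 kcal/mol at B3LYP-D3(BJ)/def2-SVP; the move, -1.6 kcal/mol. In its class, 82 steps computed alike, the same change comes to -0.6 kcal/mol in the median and to between -1.8 kcal/mol and -0.1 kcal/mol in eight of ten: this step lies inside that span. The class's median move, -0.6 kcal/mol, is smaller than the allowance, so it is the allowance that counts; the barrier at B3LYP-D3(BJ)/def2-SVP of a next step computed alike is estimated by its barrier at B3LYP/def2-SVP with the class's median added, give or take 1.2 kcal/mol: in the class itself that held for eight of ten or more of the steps. For this step the sum of 64.7 kcal/mol and the median is 64.1 kcal/mol; the barrier at B3LYP-D3(BJ)/def2-SVP is 63.1 kcal/mol, 1.0 kcal/mol away, within the allowance; without the median the distance is 1.6 kcal/mol. This step is one of the 82 steps counted.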